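A: Start with what sits on the reacting atoms of `O=[C:1]1[CH2:2][CH:3]=[C:9](c2ccccc2Cl)[CH2:7][O:5]1`. C1 is the lactone carbonyl carbon, bonded to the ring oxygen O5 and to the methylene C2. O5 is also bonded to a further methylene, C7. C7 is bonded to C9, which carries the chlorophenyl group. C9 is double-bonded to C3, and C3 is bonded to C2, which completes a ring of six atoms.

B: What has to change to reach the products?

A: C2-C1 breaks and C7-O5 breaks. That frees carbon dioxide, `O=[C:1]=[O:5]`, and leaves the diene `[CH2:2]=[CH:3][C:9](=[CH2:7])c1ccccc1Cl`. O5-C1 rises to a double bond, C2-C3 and C9-C7 each rise to a double bond, and C3-C9 drops to a single bond.

B: What would one look for from those structures alone?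

A: The forecaster reasoned that the forming diene would already be partly conjugated with the aryl ring at the transition state. That should lower the barrier relative to the unsubstituted lactone. The barrier should then be that of a typical cycloreversion tempered by the aryl group.

B: And the energy of the whole step?

A: The forecaster judged that two ordinary single bonds would be lost against one carbon-carbon pi bond and one very strong carbon-oxygen pi bond gained. It reasoned that conjugation in the product would add to the gain. The step should therefore run downhill in electronic energy, with the stability of carbon dioxide as the driving force.

B: Then let us have the calculation. How are the energies counted?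

A: For the count, barriers are counted from the reactant at its lowest located minimum; unless something else is named they are given in electronic energy, in the gas phase, at ωB97M-V/def2-TZVP//B3LYP-D3(BJ)/def2-SVP. The climb to the saddle point comes out as a barrier of 46.1 kcal/mol in electronic energy above the reactant at its lowest located minimum at ωB97M-V/def2-TZVP//B3LYP-D3(BJ)/def2-SVP in the gas phase. The blind forecast of 37.0 kcal/mol for the barrier in electronic energy above the reactant at its lowest located minimum at ωB97M-V/def2-TZVP//B3LYP-D3(BJ)/def2-SVP in the gas phase was 9.1 kcal/mol too low.

B: And the two sides of the reaction?

A: The calculation has a reaction energy in electronic energy between the separate, relaxed molecules of the two sides at ωB97M-V/def2-TZVP//B3LYP-D3(BJ)/def2-SVP in the gas phase that comes to 2.3 kcal/mol. The blind forecast of -9.0 kcal/mol for the reaction energy in electronic energy between the separate, relaxed molecules of the two sides at ωB97M-V/def2-TZVP//B3LYP-D3(BJ)/def2-SVP in the gas phase was 11.3 kcal/mol too low.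

B: Does the count change if it starts where the path itself ends on the reactant side?

A: That starting point carries a barrier of 45.0 kcal/mol in electronic energy above the minimum at the reactant end of the path at ωB97M-V/def2-TZVP//B3LYP-D3(BJ)/def2-SVP in the gas phase.

B: Now the level of theory, on the same geometries.

A: Keeping the structures of the saddle point and of the minima on both sides as B3LYP-D3(BJ)/def2-SVP gave them, the barrier in electronic energy above the reactant at its lowest located minimum in the gas phase is 41.0 kcal/mol at B3LYP-D3(BJ)/def2-SVP, 40.4 kcal/mol at B3LYP/6-31G(d), 39.7 kcal/mol at B3LYP-D3(BJ)/6-31G(d), 46.2 kcal/mol at PBE0-D3(BJ)/def2-SVP and 46.1 kcal/mol at ωB97M-V/def2-TZVP.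

B: And each one taken against the level that made the geometries?

A: In electronic energy in the gas phase, the change from B3LYP-D3(BJ)/def2-SVP to B3LYP/6-31G(d)//B3LYP-D3(BJ)/def2-SVP moves the barrier, counted from the reactant at its lowest located minimum, by 0.5 kcal/mol, which counts as about the same. Next, in electronic energy in the gas phase, the change from B3LYP-D3(BJ)/def2-SVP to B3LYP-D3(BJ)/6-31G(d)//B3LYP-D3(BJ)/def2-SVP lowers the barrier, counted from the reactant at its lowest located minimum, by 1.2 kcal/mol. Then, in electronic energy in the gas phase, the change from B3LYP-D3(BJ)/def2-SVP to PBE0-D3(BJ)/def2-SVP//B3LYP-D3(BJ)/def2-SVP raises the barrier, counted from the reactant at its lowest located minimum, by 5.2 kcal/mol.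

B: What happens with a continuum around the molecule?

A: Going from the gas phase to a conductor-like polarizable continuum model of acetonitrile at B3LYP-D3(BJ)/def2-SVP, in electronic energy, lowers the barrier, counted from the reactant at its lowest located minimum, by 1.7 kcal/mol. Next, going from the gas phase to the SMD (solvation model based on density) continuum model of acetonitrile at B3LYP-D3(BJ)/def2-SVP, in electronic energy, lowers the barrier, counted from the reactant at its lowest located minimum, by 1.2 kcal/mol.

B: And the other solvent?

A: Going from the gas phase to a conductor-like polarizable continuum model of toluene at B3LYP-D3(BJ)/def2-SVP, in electronic energy, moves the barrier, counted from the reactant at its lowest located minimum, by 0.9 kcal/mol, which counts as about the same. Finally, going from the gas phase to the SMD (solvation model based on density) continuum model of toluene at B3LYP-D3(BJ)/def2-SVP, in electronic energy, moves the barrier, counted from the reactant at its lowest located minimum, by 0.3 kcal/mol, which counts as about the same.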